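From the outer phenyl ring of `c1ccccc1-c1n[c:2]([nH:6]c1)[NH:5][C:7](=[O:3])[c:4]1[n:1][nH]cc1-c1ccccc1` (case A), the path enters an imidazole ring, where a nitrogen bearing H6 adjoins C2 and C2 carries the amide nitrogen N5. N5 holds H5 and the carbonyl carbon C7, and C7 bears O3 and C4 of a pyrazole ring, with the ring nitrogen N1 bonded to C4 and a phenyl group on the carbon at its other side. From the methyl groups of `c12CC(C)(OC(C)(C)c1[s:9][c:16](c2C(=O)N)[NH:12][C:11](=[O:13])[C@H:10]1C(NCC1)=[O:14])C` (case B), the path crosses a pyran ring fused to a thiophene ring, where S9 adjoins C16 and the carbon beside C16 bears a primary carboxamide. C16 carries N12, which holds H12 and C11; C11 bears O13 and C10, a ring carbon of a pyrrolidinone whose lactam carbonyl ends in O14. The step, each time, is a turn about the carbon-nitrogen bond in an N-aryl amide. Both axes join a carbonyl carbon to a nitrogen that bears a single hydrogen and a heteroaromatic ring. They differ at each end: an imidazole faces a thiophene on the nitrogen, and an aromatic pyrazole carbon faces a saturated ring carbon on the carbonyl. The neural network potential OrbMol v2 provided both energies and geometries. Case A offers H5 with N1 and H6 with O3 as partners across its amide, while case B offers H12 with O14. At the outset C2 of case A stands on the side of O3, and at the finish H5 does. Gas-phase electronic energy is meant, measured from the starting minimum. The path then crosses a saddle point 24.2 kcal/mol above the start for case A. One starting conformer of each molecule was followed. At the top C7-N5 of case A comes to 1.45 Å; it is 1.36 Å at the outset and 1.37 Å at the finish. The contact H5···N1 of case A is 2.3 Å at the outset, 3.5 Å at the top and 4.0 Å at the finish, and at the outset H6···O3 of case A is 2.1 Å, at the top 3.5 Å, at the finish 4.3 Å. The contact H6···N1 of case A goes from 5.0 Å at the outset to 3.2 Å at the top and to 2.1 Å at the finish. N5-C2 of case A turns as well on the way, and a turn about C7-C4 of case A comes with the motion. The end of case A lies 9.1 kcal/mol above the start. OrbMol v2 aims to copy ωB97M-V/def2-TZVPD. C16 and H12 of case B trade places: C16 is on the side of O13 at the outset, H12 at the finish. The torsion angle O13-C11-N12-H12 of case B moves from about -175° through 56° at the top to about -5°, and the torsion O13-C11-N12-C16 of case B goes from about -20° at the outset to -90° at the top and to about -170° at the finish. At the outset C11-N12 of case B is 1.37 Å, at the top 1.45 Å, at the finish 1.37 Å. The sum of the three bond angles at N12 of case B goes from 355° at the outset to about 350° at the top and to 358° at the finish. C11-C10 of case B reads 1.51 Å at the top, against 1.53 Å at the outset and 1.52 Å at the finish, and C11-O13 of case B is 1.21 Å at the outset, 1.20 Å at the top and 1.21 Å at the finish. The distance H12···O14 of case B goes from 2.1 Å at the outset to 3.1 Å at the top and to 4.2 Å at the finish. The twist about C16-N12 (zero when flat) of case B is about 85° at the outset, about 20° at the top and about 60° at the finish. This path crosses a saddle point 15.7 kcal/mol above the start for case B. The second minimum of case B sits 2.9 kcal/mol above the first. A single saddle point was computed for each molecule, and more may exist. The profile of the thiophene amide also holds a barrier of 12.8 kcal/mol for the way back of case B. Case B passes over a barrier 8.5 kcal/mol lower than that of case A. A turn about C16-N12 of case B comes with the motion, and a turn about C11-C10 of case B comes with the motion. The molecules differ in more than the groups beside the axis.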